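Given `C[C:8](=O)[O:3]/[CH:6]=[C:9](/CC(C)C)[C:1](C)=[O:7]`, the isobutyl member, and `CC(=O)O/C=C(/CC#N)C(C)=O`, the cyanomethyl member, how high is the barrier to moving the acetyl group, and what does the one group that differs do at the transition state?

In both molecules C9 is bonded to the varied group, to C6 and to C1. C6 carries one hydrogen and O3, and O3 holds the acetyl carbon C8. C1 carries a methyl group and the ketone oxygen O7. The reaction as drawn for the isobutyl member is `CC(C)C/[C:9](=[CH:6]/[O:3][C:8](C)=O)[C:1](C)=[O:7]>>CC(C)C/[C:9]([CH:6]=[O:3])=[C:1](\C)[O:7][C:8](C)=O`. O7-C8 forms and O3-C8 breaks, while C1-C9 and C6-O3 each rise to a double bond and C9-C6 and O7-C1 each drop to a single bond. The varied group therefore stands on C9, an atom next to the carbons that carry O3 and O7, and C9 belongs to neither O7-C8 nor O3-C8.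

The forecaster reasoned that the cyanomethyl group would pull electron density out of C9 and out of the chain linking the two oxygens. That should make O7 a poorer nucleophile toward C8 and O3 a better leaving oxygen. The forecaster judged that the push of the nucleophile would count for more than the ease of departure. The isobutyl group was expected to keep both oxygens electron-rich, and the forecaster concluded that the isobutyl member would have the lower barrier. It also guessed the size of the gap between the two barriers.

Energies are given in electronic energy at ωB97M-V/def2-TZVP//B3LYP-D3(BJ)/def2-SVP in the gas phase, unless something else is named, and a barrier is counted from the reactant at its lowest located minimum. As to the order of the two members, the blind forecast that the isobutyl member would have the lower barrier holds: the barrier in electronic energy above the reactant at its lowest located minimum at ωB97M-V/def2-TZVP//B3LYP-D3(BJ)/def2-SVP in the gas phase for the isobutyl member, 18.6 kcal/mol, is lower than that for the cyanomethyl member, 20.0 kcal/mol. The blind forecast of 1.5 kcal/mol for the gap by which the isobutyl member would lie below the other, both barriers taken in electronic energy above the reactant at its lowest located minimum at ωB97M-V/def2-TZVP//B3LYP-D3(BJ)/def2-SVP in the gas phase, came out 0.1 kcal/mol too large, which counts as a hit. Between the two groups on C9, the barrier in electronic energy above the reactant at its lowest located minimum at ωB97M-V/def2-TZVP//B3LYP-D3(BJ)/def2-SVP in the gas phase of the isobutyl member lies 1.4 kcal/mol below that of the cyanomethyl member.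

By bond order is meant the Wiberg bond order in the IAO basis, at B3LYP-D3(BJ)/def2-SVP. At the transition state the bonds to ask about are O7-C8, then O3-C8. The two members are about the same in the mean share of their change in bond order that the two forming and breaking bonds have made, the share of its change in bond order that O7-C8 has made and the share of its change in bond order that O3-C8 has made, all at the transition state. The isobutyl member shows a synchronicity of 0.97 at the transition state of the isobutyl member, and the cyanomethyl member shows a synchronicity of 0.92 at the transition state of the cyanomethyl member. The transition state is central in both members.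

The step ends at `C[C:8](=O)[O:7]/[C:1](C)=[C:9](\[CH:6]=[O:3])CC(C)C` for the isobutyl member and at `C[C:8](=O)[O:7]/[C:1](C)=[C:9](\[CH:6]=[O:3])CC#N` for the cyanomethyl member, each with the acetyl group on O7 and an aldehyde at C6. For these two ends, the reaction energy in electronic energy between the separate, relaxed molecules of the two sides at ωB97M-V/def2-TZVP//B3LYP-D3(BJ)/def2-SVP in the gas phase for the cyanomethyl member, 3.8 kcal/mol, and that for the isobutyl member, 3.5 kcal/mol, are about the same.

Last comes a second pair of barriers: the barrier in electronic energy above the reactant at its lowest located minimum at B3LYP-D3(BJ)/def2-SVP in the gas phase for the isobutyl member, 16.6 kcal/mol, is lower than that for the cyanomethyl member, 18.0 kcal/mol.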